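Two reactions are drawn side by side: the first reaction, `C/[CH:10]=[CH:11]\N.[H]/N=[CH:8]\[NH2:2]>>[H]/N=[CH:8]\[C@H:11](N)[C@H:10](C)[NH2:2]`, and the second reaction, `NC(O)[N:7]=[C:6]=O.[CH4:4]>>NC(O)[NH:7][C:6](=O)[CH3:4]`. In each drawing a single bond is cut and its two ends are added across a double bond.

The first reaction starts from the alkene `C/[CH:10]=[CH:11]\N` and formamidine, `[H]/N=[CH:8]\[NH2:2]`. The alkene is a three-carbon chain: C10 and C11 are joined by the double bond, C10 carries a methyl group and a hydrogen, and C11 carries an amino group and a hydrogen. Formamidine has one central carbon, C8, which bears a hydrogen, an imine nitrogen with its own hydrogen, and the amino nitrogen N2. Across the arrow, C8 trades N2 for C11, and N2 ends on C10. Two bonds form and one breaks: C11-C8 forms, C10-N2 forms, N2-C8 breaks. In the same step C11-C10 drops to a single bond. The imine nitrogen and its hydrogen stand on C8 at both ends of the arrow, and N2 keeps its two hydrogens. The product, `[H]/N=[CH:8]\[C@H:11](N)[C@H:10](C)[NH2:2]`, is a four-carbon chain that runs from the methyl group through C10 and C11 to C8. C11 now carries its amino group, its hydrogen, C10 and C8; C10 carries its methyl group, its hydrogen, C11 and N2. The alkene is gone, and each of these two carbons bears four different groups and is drawn with a defined configuration. At the transition state the reacting atoms C11, C8, N2 and C10 form a ring of four atoms.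

Each barrier is counted from the separated molecules; all stand at ωB97M-V/def2-TZVP on geometries from B3LYP-D3(BJ)/def2-SVP in the gas phase. Zero-point and thermal terms come from a frequency calculation at B3LYP-D3(BJ)/def2-SVP, at 298.15 K. For the first reaction, in kcal/mol: 64.2 in electronic energy, 65.7 with zero-point energy, 64.4 as an enthalpy, 78.5 as a free energy (harmonic, 1 atm), 76.6 as a free energy (low modes after Grimme, 1 M).

The second reaction starts from methane, `[CH4:4]`, and the isocyanate `NC(O)[N:7]=[C:6]=O`. Methane supplies C4 and, on it, the hydrogen H4. The isocyanate group is a chain of N7, C6 and an oxygen, with a double bond on each side of C6. N7 is attached to a carbon that bears a hydrogen, an amino group and a hydroxy group, and these groups reappear unchanged in the product. Across the arrow, C4 ends on C6 and H4 ends on N7. Two bonds form and one breaks here too: C4-C6 forms, N7-H4 forms, C4-H4 breaks. In the same step N7-C6 drops to a single bond, and the double bond from C6 to its oxygen remains. C6 starts with two neighbours, N7 and the oxygen, and ends with three, C4 being the new one. The three remaining hydrogens of methane stay on C4, which becomes a methyl group. The product, `NC(O)[NH:7][C:6](=O)[CH3:4]`, is an amide: C6 is now a carbonyl carbon with a methyl group, and N7 bears the former H4 beside C6 and the carbon with the amino and hydroxy groups. The reacting atoms C4, C6, N7 and H4 form a ring of four atoms at the transition state.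

The second reaction's barrier in kcal/mol: electronic energy 69.1; with zero-point energy 67.6; enthalpy 66.4; free energy (harmonic, 1 atm) 77.1; free energy (low modes after Grimme, 1 M) 75.2. Moving the standard state from 1 atm to 1 M lowers both free-energy barriers by 1.9 kcal/mol at 298.15 K (RT ln 24.46): in each reaction two molecules become one saddle point. Apart from the standard state, the last step moves the first reaction's barrier by about -0.1 and the second's by about 0.0 kcal/mol: the low modes' treatment after Grimme.

The drawings share a frame. In each, a new carbon-carbon bond forms, a new bond to nitrogen forms, a single bond breaks and a double bond drops to a single bond. Each product still holds a double bond: the imine group in the first reaction, the carbonyl group in the second reaction. The drawings part on what is cut and on what it is added to. The first reaction cuts a carbon-nitrogen bond and adds its ends across a carbon-carbon double bond; the second reaction cuts a carbon-hydrogen bond and adds its ends across a carbon-nitrogen double bond. The products differ as well: the first reaction builds a chain with two amino groups and an imine end, the second reaction an amide that carries amino and hydroxy groups on one carbon. H4 is the atom to watch in the second drawing: it starts on C4 and ends on N7.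

Set side by side, in the second reaction a hydrogen is among the atoms whose bonds form or break, in the first reaction none is; both start from two molecules and end as one; the two are paired because their electronic barriers lie within 5.0 kcal/mol, their heavy atoms within three, they share no molecule and are not of one class. In electronic energy the second reaction's barrier is the higher by 4.9 kcal/mol; in free energy (low modes after Grimme, 1 M) the first reaction's is, by 1.4 kcal/mol: the order has turned round. Zero-point energy gives +3.0, the step to enthalpy -0.1, the step to free energy +3.4 and the last step 0.0 kcal/mol to the first reaction's barrier less the second's; a plus raises the first reaction's barrier against the second's. The largest of the four parts is that of the step to free energy; in 42 of every 100 pairs of this kind (a hydrogen at the changing bonds in one reaction alone; both from two molecules to one) chosen as this one is, computed alike, in which one step leads at all, the same step leads. From enthalpy to free energy (harmonic, 1 atm) the first reaction's barrier shifts by +14.1 and the second reaction's by +10.7 kcal/mol; 3.4 kcal/mol lies between the two steps, and the higher one is the first reaction's. Of the first reaction's step of +14.1 kcal/mol from enthalpy to free energy (harmonic, 1 atm), translation gives +10.6, rotation +5.4, the vibrations -1.9 kcal/mol. Of the second reaction's step of +10.7 kcal/mol from enthalpy to free energy (harmonic, 1 atm), translation gives +10.1, rotation +2.7, the vibrations -2.1 kcal/mol. Of the two parts of this step, only in the motion of whole molecules (translation and rotation) do the two reactions differ by more than 0.5 kcal/mol: by 3.2 kcal/mol; not in the vibrations; in 82 of 100 pairs of this kind in which this step leads the larger of the two differences comes from the motion of whole molecules. In this pair, as in 67 of 100 of its kind, the lower zero-point step is that of the reaction with a hydrogen among the atoms whose bonds form or break; here every pair of the kind is counted, whichever step leads, and only the two zero-point steps are compared.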